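`COc1ccc([C:2]#[N+:1][CH2-:7])cc1.C[C:9]#[CH:4]>>COc1ccc([C:2]2=[N:1][CH2:7][C:9](C)=[CH:4]2)cc1`

`COc1ccc([C:2]#[N+:1][CH2-:7])cc1.CS[C:9]#[CH:4]>>COc1ccc([C:2]2=[N:1][CH2:7][C:9](SC)=[CH:4]2)cc1`

The two reactions shown share their class: either one, taken from left to right as drawn, is a 1,3-dipolar cycloaddition of a nitrile ylide to an alkyne.

Both reactions use the same nitrile ylide on the left-hand side: a para-methoxyphenyl ring on C2, with C2 triply bonded to N1 and N1 joined to the methylene carbon C7. As drawn, N1 carries a plus charge and C7 a minus charge. Its partner on the left is an alkyne with a hydrogen on C4 at one end and the varied group on C9 at the other.

The right-hand side of each reaction is one neutral molecule with a five-membered ring, made up of C2, N1, C7, C9 and C4. It has two bonds that the left-hand side lacks: C2-C4 forms, and C7-C9 forms. As drawn, no link between two atoms is gone altogether. C4-C9 is a triple bond on the left and a double bond in the ring. The triple bond between nitrogen and the aryl-bearing carbon is drawn double on the right.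

The methyl member carries a methyl group on C9. The methylthio member carries a methylthio group there, bonded through its sulfur. That is the one change between the two reactions. On both sides of the arrow the group stands directly on an atom whose bonds change: on the left on the alkyne carbon C9, on the right on the same atom, now a ring carbon.

Right-hand side less left-hand side, taken between the separate, relaxed molecules of the two sides: that is either member's reaction energy; the four numbers rest on the structures optimised in the gas phase; the level B3LYP-D3(BJ)/def2-SVP and electronic energy are common to the four reaction energies; a difference of 1.0 kcal/mol or less is too close to call; above that, the lower reaction energy is the more negative or less positive one.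

In the gas phase the methyl member shows a reaction energy of -91.8 kcal/mol, the methylthio member one of -96.5 kcal/mol; the methylthio member's reaction energy is the lower of the two, by 4.7 kcal/mol.

For the reaction energy in a conductor-like polarizable continuum model of toluene the calculation returns -91.3 kcal/mol for the methyl member and -96.2 kcal/mol for the methylthio member; the methylthio member's reaction energy is the lower of the two, by 4.9 kcal/mol.

The difference, the methylthio member's reaction energy less the methyl member's, is what a formal exchange would cost or give: the methylthio member's reaction forwards together with the methyl member's backwards.

Between the gas phase and the conductor-like model of toluene the shifts in reaction energy are +0.5 kcal/mol for the methyl member, +0.3 kcal/mol for the methylthio member; the difference was -4.7 kcal/mol and becomes -4.9 kcal/mol: a change of 0.2 kcal/mol.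

From 187 reactions of this class 175 pairs were formed and counted: one reaction energy shifts by 0.6 kcal/mol and a pair's difference by 0.2 kcal/mol (median sizes); in eight pairs out of ten the difference changes by 0.3 kcal/mol at most; a lower member can be named in the gas phase in 99 pairs: in the conductor-like model of toluene the same member is lower in 93, the other in none, and the call is too close in 6; this pair is part of that count.

Looking ahead to the next pair of this class, the difference in the gas phase serves as the estimate in the conductor-like model of toluene, to within 0.3 kcal/mol eight times out of ten; the ranking is kept in 93 of 99 ranked pairs; one reaction energy alone shifts by 0.6 kcal/mol in the median, at least double the 0.2 kcal/mol of a difference; agreement between the two settings is counted; the accuracy of the continuum model is a separate matter.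

For this pair the rule is off by 0.2 kcal/mol, a miss within the 0.3 kcal/mol that covers eight pairs in ten; and the methylthio member keeps the lower reaction energy from the gas phase to the conductor-like model of toluene.

How often such an estimate holds was counted on some computed cases of the class; for further cases it may hold less often.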